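What happens to the atoms in `C[C:8]1=[CH:2][CH2:9][C:5](=[O:4])[C@H:7]1C>>C/[C:8]([CH:2]=[CH2:9])=[CH:7]\C.[C-:5]#[O+:4]`, and how high is the barrier for it?

Start with the bonds. Two bonds have to break, C9-C5 and C7-C5, and both of them end at C5, the carbonyl carbon. No bond forms between atoms that were apart in the reactant, so every other change is a change of order among atoms already joined.

Now read the ring. The reactant `C[C:8]1=[CH:2][CH2:9][C:5](=[O:4])[C@H:7]1C` is a five-membered ring in which C5 carries O4 as a ketone, C7 and C8 are joined to each other and each carry a methyl group, C8 is joined to C2 by the ring double bond, and C2 is joined to the methylene carbon C9, which is bonded to C5. Take C5 and O4 out of that ring and an open chain of four carbons remains: C9, C2, C8, C7. C9 and C7 are then the ends of the chain, and each has given up its bond to C5. The chain rearranges its bonding in the same step: C9-C2 rises to a double bond, C8-C7 rises to a double bond, and C2-C8 drops to a single bond. The diene `[CH2:9]=[CH:2]/[C:8](C)=[CH:7]/C` has C9 as a methylene end, and C8 and C7 still carry their methyl groups. No hydrogen changes its place: C9 keeps two, while C2 and C7 keep one each. C5 and O4 leave as `[C-:5]#[O+:4]`, carbon monoxide, and C5-O4, a double bond in the ketone, is a triple bond there. One molecule enters this step and two leave it.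

No structure was relaxed in a solvent: each number there rests on single points at the gas-phase geometries and is set against the gas phase; energies are electronic, at B3LYP-D3(BJ)/def2-SVP, the barrier counted from the minimum at the reactant end of the path; 0.5 kcal/mol or less counts as about the same. For this loss of carbon monoxide from the ring, the calculation finds a barrier of 53.1 kcal/mol in the gas phase. In acetonitrile the conductor-like model raises the barrier by 1.9 kcal/mol and SMD raises it by 3.2 kcal/mol. In toluene the conductor-like model raises the barrier by 1.1 kcal/mol and SMD raises it by 2.5 kcal/mol. Of the two solvents in the conductor-like model, acetonitrile gives the higher barrier, by 0.8 kcal/mol. Charges are IAO charges. The labelled atoms are, as drawn, the ring carbons C8, C2, C9, C5 and C7 and the carbonyl oxygen O4; at them C9-C5 and C7-C5 break, C9-C2 and C8-C7 rise to double bonds, C2-C8 drops to a single bond, and C5-O4 goes from the double bond of the ketone to the triple bond of carbon monoxide. The labelled atoms bear 0.44 e less charge, whatever its sign, at the transition state than at the reactant end of the path. In every 100 steps computed alike whose labelled atoms bear over 0.10 e less charge, signs aside, at the transition state, acetonitrile in the conductor-like model lowers the barrier in 31, raises it in 33 and leaves it about the same in 36: this step belongs to the 33 with the higher barrier; in SMD acetonitrile raises this step's barrier.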